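The question: for the step `C/[C:2](c1ccc(Cl)cc1)=[S+:8]\[O-:3].C[C:9]#[C:1]Br>>C[C@@:2]1(c2ccc(Cl)cc2)[S:8][O:3][C:9](C)=[C:1]1Br`, in which partner A is `C/[C:2](=[S+:8]\[O-:3])c1ccc(Cl)cc1`, which bears C2, O3 and S8, and partner B is `C[C:9]#[C:1]Br`, which bears C1 and C9, how high is the barrier, how long are the two forming bonds at the transition state, and what does that state look like?

The forecaster pictured C2, S8 and O3 as a three-atom dipole adding across partner B in one concerted event. The step drawn here, read from left to right, is a 1,3-dipolar cycloaddition of a sulfine (a thiocarbonyl oxide) to an alkyne. On the left, C2 bears a methyl group and a chloroaryl ring and is double-bonded to S8. S8 carries the formal positive charge and O3 the formal negative charge. In partner B, C1 bears the bromine, C9 bears a methyl group, and C1-C9 is drawn as a triple bond. On the right the formal charges are gone. Two bonds form, C2-C1 and O3-C9, and C2-S8 drops to a single bond. The new ring holds five atoms, in the sequence C2, S8, O3, C9 and C1, and C1-C9 is drawn there as a double bond.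

The forecaster argued that C2 would be hard to reach since it carried a methyl group and a chloroaryl ring. It expected the conjugation of that ring to be lost as C2 pyramidalized. The forecaster judged partner B a poor reaction partner since it was linear and hard to bend. It reasoned that the bromine would draw density from C1 and push density onto C9. That should weaken the polar match with an oxygen attacking C9. Partner A was thought to be a rather stabilized dipole. The forecaster concluded that all these costs would push the barrier up.

For the geometry, the forecaster reasoned that O3-C9 would be the more advanced bond since it would join smaller atoms at the more reactive end. It expected C2-C1 to lag at the substituted carbon. It judged that both distances would stay beyond final bond lengths and that the alkyne would have begun to bend only slightly. The forecaster concluded that the transition state would sit midway between reactants and product.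

Now to the optimised structures. Along the path the bonds change in one stage. How long are the two forming bonds once the saddle point is located? The optimised saddle point has C2-C1 at 2.29 Å at the transition state; the forecast of 2.30 Å for C2-C1 was 0.01 Å too long, which counts as a hit. The carbon-oxygen closure shows O3-C9 at 2.16 Å. The forecast of 2.05 Å for O3-C9 was 0.11 Å too short, which counts as a hit. The finished ring has C2-C1 at 1.52 Å at the product end of the path and O3-C9 at 1.36 Å.

The next question concerns the electrons of these bonds, and by bond order is meant the Wiberg bond order in the IAO basis, by charge the IAO charge, at B3LYP-D3(BJ)/def2-SVP. The bond order of C2-C1 at the transition state, 0.29, and that of O3-C9, 0.27, are about the same. What do the other bonds of the reacting core show at that point? The same structure has a bond order of 1.25 for C2-S8 at the transition state, a bond order of 2.40 for C1-C9 and a bond order of 1.14 for S8-O3. How far along the path does that put the structure? C2-C1 stands at 29% of its change in bond order, and O3-C9 stands at 26% of its change in bond order. On average the two forming bonds stand at 28% of their change in bond order. The blind forecast that the transition state would be central does not hold: the saddle point is early.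

Now the energies. Barriers are counted from the complex of the two partners; unless something else is named they are given in electronic energy, in the gas phase, at ωB97X-D/def2-TZVP//B3LYP-D3(BJ)/def2-SVP. Over the whole step the calculation arrives at a reaction energy of -43.7 kcal/mol in electronic energy between the minima at the two ends of the path at ωB97X-D/def2-TZVP//B3LYP-D3(BJ)/def2-SVP in the gas phase.

Which pair of frontier orbitals lies closer? Partner A has the HOMO of partner A at -6.2 eV at B3LYP-D3(BJ)/def2-SVP and the LUMO of partner A at -2.5 eV at B3LYP-D3(BJ)/def2-SVP. Partner B has the HOMO of partner B at -6.9 eV at B3LYP-D3(BJ)/def2-SVP and the LUMO of partner B at 0.3 eV at B3LYP-D3(BJ)/def2-SVP. The gap from the HOMO of partner A to the LUMO of partner B at B3LYP-D3(BJ)/def2-SVP, 6.5 eV, is larger than the gap from the HOMO of partner B to the LUMO of partner A at B3LYP-D3(BJ)/def2-SVP, 4.4 eV.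

What does it cost to bring the partners into their saddle-point shapes, and what comes back from their contact? The electronic distortion energy of partner B at B3LYP-D3(BJ)/def2-SVP in the gas phase, 13.5 kcal/mol, is larger than that of partner A, 12.1 kcal/mol. The 12.1 kcal/mol of electronic energy to distort partner A, the 13.5 kcal/mol of electronic energy to distort partner B and the electronic interaction energy of -15.1 kcal/mol between them add up to the barrier of 10.5 kcal/mol in electronic energy above the separated molecules at B3LYP-D3(BJ)/def2-SVP in the gas phase.

What is the barrier from the complex? The step has a barrier of 30.0 kcal/mol in electronic energy above the complex of the two partners at ωB97X-D/def2-TZVP//B3LYP-D3(BJ)/def2-SVP in the gas phase. The blind forecast of 20.0 kcal/mol for the barrier in electronic energy above the complex of the two partners at ωB97X-D/def2-TZVP//B3LYP-D3(BJ)/def2-SVP in the gas phase was 10.0 kcal/mol too low.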